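`C[C:1]#[C:7]C.Br[B:9](Br)[Br:2]`

How far does the barrier of this step move between two kinds of calculation, and what should I allow for on a next step of its class?

Start with what the drawing puts at the reacting atoms: C1 and C7 each carry one methyl group, and B9 carries three bromine atoms, one of them Br2: `C[C:1]#[C:7]C.Br[B:9](Br)[Br:2]>>C/[C:1](=[C:7](\C)[Br:2])[B:9](Br)Br`.

As drawn, from left to right, this step is a haloboration of an alkyne, boron and the halogen adding to one side over four centres.

The alkyne is a symmetric chain of four carbons, and its triple bond joins C1 to C7. Two bonds form, C1-B9 and C7-Br2, and one breaks, B9-Br2. The triple bond C1-C7 drops to a double bond. In the product, C1 bears boron beside its methyl group, C7 bears Br2 beside its own, and B9 has two bromine atoms left.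

Gas phase, electronic energies, barriers from the separated molecules; the geometries come from B3LYP-D3(BJ)/def2-SVP.

8.3 kcal/mol at M06-2X/def2-TZVP, 5.5 kcal/mol at ωB97M-V/def2-TZVP: this step's barrier moves by -2.8 kcal/mol between the two.

Eight of ten of the 53 steps of its class computed alike show a move between -3.1 kcal/mol and -1.9 kcal/mol, with a median of -2.4 kcal/mol: this step lies inside that span.

With the median of the class added, the barrier at M06-2X/def2-TZVP met the one at ωB97M-V/def2-TZVP within 0.7 kcal/mol in eight of ten or more of the counted steps; the same sum and allowance serve for a next step computed alike.

With nothing added this step's barriers at M06-2X/def2-TZVP and at ωB97M-V/def2-TZVP lie 2.8 kcal/mol apart; once the median is added the distance is 0.4 kcal/mol (the sum: 5.9 kcal/mol): within the allowance.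

This step belongs to the 53 steps counted.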